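Notes to self: one saddle point, several barriers. The step as drawn: `[CH2:4]=[S+:2][O-:6].O=C(C1CC1)[CH:1]=[CH2:9]>>O=C(C1CC1)[C@H:1]1[CH2:4][S:2][O:6][CH2:9]1`. C1 carries the carbonyl group, and that carbonyl carbon carries a cyclopropyl ring. C9 is the bare methylene end of the C1-C9 double bond. On the other partner, C4 is a methylene end double-bonded to S2, and S2 carries O6, with sulfur formally positive and oxygen formally negative. Two bonds form, C4-C1 and O6-C9. C1-C9 and C4-S2 each drop to a single bond. The product has a ring of five atoms with sulfur and oxygen as neighbours.

The step drawn here, read from left to right, is a 1,3-dipolar cycloaddition of a sulfine (a thiocarbonyl oxide) to an alkene.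

The forecaster reasoned that the carbon end of the dipole is the nucleophilic one and that the enone is the electron-poor partner. It reasoned that joining C4 to C1 is the poorer polarity match, and that this should push the barrier up. The forecaster thought a reactive dipole and an open terminal carbon should keep the climb in check. For the overall energy, the forecaster argued that two sigma bonds replace two pi bonds, one of them a weak carbon-sulfur pi bond. It thought the sulfur-oxygen single bond in the ring would be only moderately strong, but it still expected the step to release energy.

Now the numbers, and first the convention: energies are given in electronic energy at ωB97M-V/def2-TZVP//B3LYP-D3(BJ)/def2-SVP in the gas phase, unless something else is named, and a barrier is counted from the separated molecules. The transition state computed for this step is the exo one. The climb to the saddle point is a barrier in electronic energy above the separated molecules at ωB97M-V/def2-TZVP//B3LYP-D3(BJ)/def2-SVP in the gas phase that comes to 18.7 kcal/mol. The blind forecast of 14.0 kcal/mol for the barrier in electronic energy above the separated molecules at ωB97M-V/def2-TZVP//B3LYP-D3(BJ)/def2-SVP in the gas phase lies 4.7 kcal/mol under the calculated value.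

The same saddle point also has a barrier in electronic energy above the complex of the two partners at ωB97M-V/def2-TZVP//B3LYP-D3(BJ)/def2-SVP in the gas phase that comes to 23.6 kcal/mol. Counted from the complex of the two partners the barrier in electronic energy at B3LYP-D3(BJ)/def2-SVP in the gas phase is 8.3 kcal/mol higher than counted from the separated molecules. The depth of the complex is no sharp number here: in a double-zeta basis close partners borrow each other's basis functions, and that lowers both the complex and the transition state by a few kcal/mol against the separated molecules.

Next question: what happens to the same saddle point when only the energy method changes? The barrier in electronic energy above the separated molecules in the gas phase, always with the saddle point and the minima on both sides as optimised at B3LYP-D3(BJ)/def2-SVP, comes to 8.1 kcal/mol at B3LYP-D3(BJ)/def2-SVP, 14.1 kcal/mol at PBE0-D3(BJ)/def2-TZVP, 13.2 kcal/mol at ωB97X-D/def2-SVP, 20.5 kcal/mol at ωB97X-D/def2-TZVP and 18.7 kcal/mol at ωB97M-V/def2-TZVP. Shift by shift, in electronic energy in the gas phase, the change from B3LYP-D3(BJ)/def2-SVP to PBE0-D3(BJ)/def2-TZVP//B3LYP-D3(BJ)/def2-SVP raises the barrier, counted from the separated molecules, by 6.0 kcal/mol. Next, in electronic energy in the gas phase, the change from B3LYP-D3(BJ)/def2-SVP to ωB97X-D/def2-SVP//B3LYP-D3(BJ)/def2-SVP raises the barrier, counted from the separated molecules, by 5.1 kcal/mol. Third, in electronic energy in the gas phase, the change from B3LYP-D3(BJ)/def2-SVP to ωB97X-D/def2-TZVP//B3LYP-D3(BJ)/def2-SVP raises the barrier, counted from the separated molecules, by 12.4 kcal/mol.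

That leaves where the step leads, which is the ring. The step has a -35.2 kcal/mol reaction energy in electronic energy between the separate, relaxed molecules of the two sides at ωB97M-V/def2-TZVP//B3LYP-D3(BJ)/def2-SVP in the gas phase. The blind forecast of -31.0 kcal/mol for the reaction energy in electronic energy between the separate, relaxed molecules of the two sides at ωB97M-V/def2-TZVP//B3LYP-D3(BJ)/def2-SVP in the gas phase lies 4.2 kcal/mol over the calculated value. The path has a -30.2 kcal/mol reaction energy in electronic energy between the minima at the two ends of the path at ωB97M-V/def2-TZVP//B3LYP-D3(BJ)/def2-SVP in the gas phase. It also has a -35.6 kcal/mol reaction energy in electronic energy between the minima at the two ends of the path at B3LYP-D3(BJ)/def2-SVP in the gas phase.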